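Study notes, one step: `O=[c:2]1[o:5][n:8][c:6]([CH2:4]c2ccoc2)[o:7]1>>O=[C:2]=[O:5].c1cc([CH2:4][N:8]=[C:6]=[O:7])co1`.

The forecaster thought straight away of the nitrogen-oxygen single bond N8-O5 as the weak point of the five-membered ring. It reasoned that the cleavage of this bond would trigger everything else. It expected N8-O5 to be stretched past its equilibrium length at the saddle point. The nitrogen should turn electron-deficient as it loses O5, and the furylmethyl group should then migrate from C6 to N8. The forecaster pictured C4 bridging C6 and N8 at the saddle point, with the new C4-N8 bond still long. It concluded that the saddle would sit near the middle of the path. The forecaster reasoned that the release of carbon dioxide, a very stable fragment, would pull the whole process along. It judged that the barrier of this unimolecular decomposition would be within thermal reach.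

Back to the drawing. The ring runs C2, O5, N8, C6, O7 and back to C2, with the exocyclic oxygen on C2 and the methylene C4 on C6, and C4 carries the furan ring. One bond forms, C4-N8, and three break: C4-C6, N8-O5 and C2-O7.

The step drawn here, read from left to right, is a loss of carbon dioxide from a dioxazolone to an isocyanate (the Lossen type).

Now the geometry, starting with the ring bond at nitrogen. The path opens with an N8-O5 distance of 1.41 Å at the reactant end of the path, and next comes an N8-O5 distance of 1.93 Å at the transition state. The forecast of 1.95 Å for N8-O5 came out 0.02 Å too long, which counts as a hit.

The new bond comes to a C4-N8 distance of 1.44 Å at the product end of the path. Back at the transition state, the optimised structure has a C4-N8 distance of 2.23 Å at the transition state. The forecast of 2.15 Å for C4-N8 came out 0.08 Å too short, which counts as a hit.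

On the ring bond to the carbon dioxide unit, the path has a C2-O7 distance of 1.39 Å at the reactant end of the path and then a C2-O7 distance of 2.15 Å at the transition state. On the bond holding the methylene to the ring, it has a C4-C6 distance of 1.49 Å at the reactant end of the path and then a C4-C6 distance of 1.58 Å at the transition state.

Next the electrons. By bond order is meant the Wiberg bond order in the IAO basis, by charge the IAO charge, at B3LYP-D3(BJ)/def2-SVP. Around the ring oxygens and nitrogen the calculation has an N8-O5 bond order of 0.35 at the transition state and a C2-O7 bond order of 0.19. Around the methylene carbon it has a C4-C6 bond order of 0.81 and a C4-N8 bond order of 0.12. N8-O5 stands at 64% of its change in bond order, and C2-O7 stands at 81% of its change in bond order. C4-N8 stands at 11% of its change in bond order, and C4-C6 stands at 20% of its change in bond order. On average the four forming and breaking bonds stand at 44% of their change in bond order. The blind forecast that the transition state would be central holds: this is a central transition state.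

The saddle point carries a single imaginary frequency of 413i cm-1. Looking into that mode, N8-O5 makes up 45% of the stretching of the four forming and breaking bonds in the imaginary mode, and C2-O7 makes up 40% of the stretching of the four forming and breaking bonds in the imaginary mode. On the oxygen that stays with the isocyanate, the path has a charge of -0.31 e on O7 at the reactant end of the path and then a charge of -0.49 e on O7 at the transition state.

Now the energy. Barriers are counted from the minimum at the reactant end of the path; unless something else is named they are given in free energy (low modes after Grimme, 1 atm), in the gas phase, at ωB97M-V/def2-TZVP//B3LYP-D3(BJ)/def2-SVP. Overall the step has a -44.0 kcal/mol reaction energy in free energy (low modes after Grimme, 1 atm) between the minima at the two ends of the path at ωB97M-V/def2-TZVP//B3LYP-D3(BJ)/def2-SVP in the gas phase. As for the climb, on the geometries optimised at B3LYP-D3(BJ)/def2-SVP, the saddle point's and those of the minima on both sides, the barrier in free energy (low modes after Grimme, 1 atm) above the minimum at the reactant end of the path in the gas phase comes to 32.8 kcal/mol at B3LYP-D3(BJ)/def2-SVP, 32.3 kcal/mol at B3LYP-D3(BJ)/6-31G(d), 40.6 kcal/mol at PBE0-D3(BJ)/def2-SVP, 35.5 kcal/mol at ωB97X-D/6-311+G(d,p) and 37.4 kcal/mol at ωB97M-V/def2-TZVP. The blind forecast of 33.0 kcal/mol for the barrier in free energy (low modes after Grimme, 1 atm) above the minimum at the reactant end of the path at ωB97M-V/def2-TZVP//B3LYP-D3(BJ)/def2-SVP in the gas phase came out 4.4 kcal/mol too low.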